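How high is the barrier when this copper complex takes on the aryl bromide beside it? Here is the step.

`O=[N+]([O-])c1cc(F)[c:4]([Br:3])cc1-c1ccsc1.[Cu:2]<-1(<-[n]2c(-c3cc(C(C)(C)C)cc[n]31)cc(cc2)C(C)(C)C)[O:1]C>>[Cu:2]<-1([Br:3])([O:1]C)([c:4]2c(cc([N+](=O)[O-])c(-c3cscc3)c2)F)<-[n]2c(-c3[n]1ccc(c3)C(C)(C)C)cc(C(C)(C)C)cc2`

What happens here is the cleavage of an aryl-halogen bond at a neutral copper complex, an oxidative addition. The two molecules lie together as one complex at the start. Both geometries and energies were computed with OrbMol v2, a neural network potential. In the starting complex Cu2 carries di-tert-butylbipyridine and methoxide. In the drawing an arrow marks a bond for which the ligand gives both electrons. Each pyridine ring carries a tert-butyl group across from its nitrogen. The ring holding Br3 has a nitro group across from C4, a fluorine on a carbon next to C4, and a thienyl ring beside the nitro group. The aryl halide is not yet bound to Cu2 at the start, and its approach is part of the climb. By the drawing, Cu2-C4 and Cu2-Br3 form, and C4-Br3 breaks. This is a single step of the cycle, from a complex taken as already formed.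

The forecaster saw the structures, the kind of step and a remark on the starting form, and no number. It judged it costly for the copper to give up electrons, as the filled shell held them tightly, though the bipyridine and the strongly donating methoxide pushed those electrons up and made Cu2 about as nucleophilic as a neutral copper gets. It counted the arene as the real help: with the nitro group para to C4 and the fluorine ortho, C4 was electron-poor and the ring's low acceptor orbital could take charge from Cu2, which pointed to a polar three-centre insertion. It set aside the thienyl group as meta to C4 and the tert-butyl groups as too remote to count. The barrier, it reasoned, had to stay substantial, though lower than for a plain aryl bromide, as the start was a stabilised minimum and the gas phase gave no help in separating charge. A crowded copper product looked uphill, with the strong aryl-copper bond and the methoxide offsetting part of that. An uphill step suggested a fairly late saddle point, with Cu2-C4 nearly formed and C4-Br3 well stretched.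

OrbMol v2 was trained to match ωB97M-V with def2-TZVPD. All three points were computed with paired spins, as a singlet. The measure is gas-phase electronic energy, from the starting form; the electronic energies were corrected by a small network trained on similar steps at ωB97M-V/def2-TZVPD. The calculation yields a barrier of 22.7 kcal/mol. The barrier counts from a single arrangement and conformer of the partners, and a lower one may exist. For the barrier the forecast stood at 25.0 kcal/mol, 2.3 kcal/mol too high. The step ends 10.1 kcal/mol above its start. That leaves a return barrier of 12.6 kcal/mol. For the end minus the start the forecast stood at 7.0 kcal/mol, 3.1 kcal/mol too low.

Now the geometry. The methoxide and both pyridine nitrogens stay on Cu2 throughout. Cu2-O1 runs from 1.91 Å in the transition state to 1.82 Å after the step. The angle C4-Cu2-Br3 moves from 58° in the transition state to 88° after the step. The angle O1-Cu2-C4 moves from 94° in the transition state to 87° after the step. Cu2-Br3 is 2.41 Å at the saddle and 2.31 Å after the step. Cu2-C4 runs from 2.03 Å at the transition state to 1.88 Å after the step. For Cu2-C4 at the saddle the forecast stood at 1.97 Å, 0.06 Å too short. At the transition state C4-Br3 reads 2.19 Å; it is 1.88 Å before the step and 2.92 Å after the step. On C4-Br3 at the transition state the forecaster said 2.17 Å, which is 0.02 Å too short.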